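Question: for the rearrangement `C[n:5]1[nH][n:2][n:3][c:1]1=O>>C[n:5]1[nH][n:2]1[N:3]=[C:1]=O`, say which bonds change, follow them along the computed path, locate the transition state and give the barrier.

The reacting atoms N5, N2, N3 and C1 form a ring of four atoms at the transition state. Where they stand is read off the reactant `C[n:5]1[nH][n:2][n:3][c:1]1=O`. It is a five-membered ring. N5 carries the methyl group and is bonded to the carbonyl carbon C1 on one side and to the nitrogen that bears hydrogen on the other. That nitrogen is bonded to N2, N2 to N3, and N3 to C1. In the product `C[n:5]1[nH][n:2]1[N:3]=[C:1]=O` the ring has three members: N5, the nitrogen with hydrogen, and N2. N3, C1 and the oxygen now hang from N2 as an open chain.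

Two changes in connectivity lead from one drawing to the other. N5-N2 forms, which closes the small ring. N5-C1 breaks, which opens the large one and releases C1 into the chain. Within the chain, C1-N3 rises to a double bond, and N2-N3 drops to a single bond.

Three things are open. Where along the path does the transition state lie? How do the two bonds at N5 stand relative to each other there? How high is the barrier?

Two conventions come in at this point. For the bonds, by bond order is meant the Wiberg bond order in the IAO basis. For the energies, what follows is electronic energy at B3LYP-D3(BJ)/def2-SVP in the gas phase wherever nothing else is named, with each barrier counted from the minimum at the reactant end of the path.

The place to look is N5, which has C1 as a bonded neighbour and N2 across the ring. At the reactant end of the changes, 2% into the stretch of the path in which the bonds change, the electronic energy at B3LYP-D3(BJ)/def2-SVP in the gas phase stands at 84.9 kcal/mol above the minimum at the reactant end of the path; N5-N2 is 1.92 Å long (bond order 0.10), N5-C1 is 1.51 Å long (0.90).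

Next comes the top of the profile, with the same two distances around N5 to watch. In the calculation, the transition state comes at 24% of the stretch of the path in which the bonds change. At that place, 24% into the stretch of the path in which the bonds change, the electronic energy at B3LYP-D3(BJ)/def2-SVP in the gas phase stands at 98.7 kcal/mol above the minimum at the reactant end of the path; N5-N2 is 1.72 Å long (bond order 0.62), N5-C1 is 1.62 Å long (0.69). As for the two bonds, N5-N2 is further along than N5-C1 at the transition state. The progress of each bond can also be marked on the path: N5-N2 reaches half of its change at 20% of the stretch of the path in which the bonds change, and N5-C1 reaches half of its change at 42% of that stretch. On the course as a whole, along the path the bonds change in one stage, and judged by how far the bond changes have come, the transition state is central.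

The height of the profile is then the answer to the third point. The computed path has a barrier in electronic energy above the minimum at the reactant end of the path at B3LYP-D3(BJ)/def2-SVP in the gas phase that comes to 98.7 kcal/mol. A single-point energy on the same geometries yields a barrier in electronic energy above the minimum at the reactant end of the path at ωB97M-V/def2-TZVP//B3LYP-D3(BJ)/def2-SVP in the gas phase that comes to 95.2 kcal/mol.

What remains is the product end, where the three-membered ring and the chain on N2 are the things to inspect. There, 99% into the stretch of the path in which the bonds change, the electronic energy at B3LYP-D3(BJ)/def2-SVP in the gas phase stands at 77.7 kcal/mol above the minimum at the reactant end of the path; N5-N2 is 1.44 Å long (bond order 0.96), N5-C1 is 2.11 Å long (0.14).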